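`c1ccc(Oc2cccc[c:8]2[N+:4]#[C-:1])cc1`

Two bonds to track: C8-C1 has to form and C8-N4 has to break, in `c1ccc(Oc2cccc[c:8]2[N+:4]#[C-:1])cc1>>c1ccc(Oc2cccc[c:8]2[C:1]#[N:4])cc1`. As drawn, from left to right, this step is a rearrangement of an isocyanide to a nitrile.

Start with the reactant, `[C-:1]#[N+:4][c:8]1ccccc1Oc1ccccc1`. It has two benzene rings joined through one ether oxygen. One ring holds all the substitution that matters here: its carbon C8 carries N4, which ties the isocyano group to the ring through nitrogen. N4 is the inner atom of that group, with a formal plus charge and a triple bond to C1. C1 is the terminal atom, with a formal minus charge, and it has no neighbour apart from N4 and no hydrogen. C8 itself has three neighbours: two ring carbons and N4. One of those ring carbons holds the ether oxygen, which puts the phenoxy group ortho to the isocyano group. The other ring carbon next to C8 bears a hydrogen. The second benzene ring is attached through the oxygen alone and has none of the labelled atoms on it. Three labelled atoms take part, then: C8, N4 and C1. The ring bonds and the two bonds to the ether oxygen are absent from the list of changes.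

Now the product, `[N:4]#[C:1][c:8]1ccccc1Oc1ccccc1`. The new bond is C8-C1: C8 bears C1, C1 sits between C8 and N4, and N4 is now the terminal atom, bonded to C1 alone. The triple bond between C1 and N4 is drawn on both sides of the arrow, the formal charges are gone, and the ring carries a cyano group.

Electronic energies in the gas phase, barriers from the reactant at its lowest located minimum; both levels on geometries from B3LYP-D3(BJ)/def2-SVP.

41.0 kcal/mol at B3LYP-D3(BJ)/def2-SVP, 38.5 kcal/mol at B3LYP-D3(BJ)/def2-TZVP: this step's barrier moves by -2.5 kcal/mol between the two.

Eight of ten of the 192 steps of its class computed alike show a move between -3.4 kcal/mol and -2.5 kcal/mol, with a median of -2.8 kcal/mol: this step lies at the upper edge of that span.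

In eight of ten or more of these steps the class's median, added to the barrier at B3LYP-D3(BJ)/def2-SVP, gave the barrier at B3LYP-D3(BJ)/def2-TZVP to within 0.6 kcal/mol: on a next step of the class computed alike allow for that much.

For this step the sum is 38.2 kcal/mol and the barrier at B3LYP-D3(BJ)/def2-TZVP 38.5 kcal/mol: 0.3 kcal/mol apart, within the allowance.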